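What happens, bond by bond, in the step `CC(=O)[C:2](C)(C)[C:1]([N-:8][O:6][C:5](C)=O)=[O:7]>>C[C:5](=O)[O-:6].CC(=O)[C:2](C)(C)[N:8]=[C:1]=[O:7]`, and how high is its barrier?

C2-N8 has to form, and C2-C1 and N8-O6 have to break. As drawn, from left to right, this step is a Lossen rearrangement of an O-acyl hydroxamate anion to an isocyanate and a carboxylate ion.

In the reactant, C1 is a carbonyl carbon bonded to O7, N8 and C2. C2 carries two methyl groups and an acetyl group besides C1. N8 bears the formal negative charge and is bonded to O6, and O6 is bonded to the carbonyl carbon C5. In the products the formal negative charge stands on O6, and C1-N8 rises to a double bond. C2 therefore has to pass from C1 to N8, while O6 leaves N8.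

Three questions are open. Do these changes run as one event, or does an intermediate lie between them? How far has each bond come at the transition state? Where does the negative charge stand there?

On the first question, the path has a single stage. The starting anion has a C2-C1 distance of 1.56 Å at the reactant end of the path and an N8-O6 distance of 1.45 Å. The saddle point, which has a single imaginary frequency of 493i cm-1, shows C2-N8 at 2.16 Å and C2-C1 at 1.85 Å and N8-O6 at 2.09 Å at the transition state.

Distances alone leave the progress of each bond open, and a further measure comes in here: by bond order is meant the Wiberg bond order in the IAO basis, by charge the IAO charge, at B3LYP-D3(BJ)/ma-def2-SVP (with p functions on hydrogen). C2-N8 has made 24% of its change in bond order at the transition state, while C2-C1 has made 49% of its change in bond order and N8-O6 has made 69% of its change in bond order. The bond order of N8-O6 at the transition state, 0.28, is smaller than that of C2-C1, 0.46. As for the sequence, along the path C2-N8 lags behind N8-O6. At C1 itself the saddle point has C1-N8 with a bond order of 1.77 at the transition state and C1-O7 with a bond order of 1.64.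

Where does this place the saddle point between the two ends? The transition state is central, and on average the three forming and breaking bonds stand at 47% of their change in bond order at the transition state.

The charge question concerns the two atoms of the breaking N8-O6 bond. The oxygen has O6 with a charge of -0.28 e at the reactant end of the path and O6 with a charge of -0.56 e at the transition state. The nitrogen has N8 with a charge of -0.39 e at the reactant end of the path and N8 with a charge of -0.30 e at the transition state.

What remains is the energy of the step. Here, what follows is free energy (low modes after Grimme, 1 M) at ωB97M-V/def2-TZVP on geometries from B3LYP-D3(BJ)/ma-def2-SVP (with p functions on hydrogen) in a conductor-like polarizable continuum model of water, with each barrier counted from the minimum at the reactant end of the path, wherever nothing else is named; the geometries were optimised in that medium too. The calculation gives a 26.7 kcal/mol barrier in free energy (low modes after Grimme, 1 M) above the minimum at the reactant end of the path at ωB97M-V/def2-TZVP//B3LYP-D3(BJ)/ma-def2-SVP (with p functions on hydrogen) in a conductor-like polarizable continuum model of water. The step ends with a reaction energy of -33.0 kcal/mol in free energy (low modes after Grimme, 1 M) between the minima at the two ends of the path at ωB97M-V/def2-TZVP//B3LYP-D3(BJ)/ma-def2-SVP (with p functions on hydrogen) in a conductor-like polarizable continuum model of water.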